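The 4-bromophenyl member is drawn as `O=[S:9]1(=O)[CH2:7][CH:5]=[CH:8][C@H:3]1c1ccc(Br)cc1>>O=[S:9]=O.Brc1ccc(/[CH:3]=[CH:8]/[CH:5]=[CH2:7])cc1`, and the cyclopentyl member as `O=[S:9]1(=O)[CH2:7][CH:5]=[CH:8][C@H:3]1C1CCCC1>>O=[S:9]=O.C1CCC(/[CH:3]=[CH:8]/[CH:5]=[CH2:7])C1`.

Each of the two reactions drawn here, read from left to right, is a cheletropic loss of sulfur dioxide from a 3-sulfolene to a diene.

The single change between the two structures is the group on C3: the 4-bromophenyl member carries a benzene ring with bromine para to its point of attachment, and the cyclopentyl member carries a saturated five-membered carbon ring. The rest of the two reactants is identical. Each is a five-membered ring running S9, C7, C5, C8, C3 and back to S9, with two oxygens on S9, a methylene at C7 and a double bond between C5 and C8. C3 bears one hydrogen beside the varied group. In both reactions C7-S9 and C3-S9 break, and no new bond joins two atoms that were apart. Within the carbon chain, C7-C5 rises to a double bond, C8-C3 rises to a double bond, and C5-C8 drops to a single bond. The varied group stands directly on a reacting atom: C3 is one end of a breaking bond. The products are sulfur dioxide, which holds S9 and its two oxygens, and in each member a diene with the chain C7, C5, C8, C3, a methylene end at C7 and the member's group on C3.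

The two barriers have one kind of zero: the reactant at its lowest located minimum; every barrier below is computed at B3LYP-D3(BJ)/def2-SVP in the gas phase; at 1.0 kcal/mol or less a gap counts as too close to call; both kinds of energy rest on the geometries computed at B3LYP-D3(BJ)/def2-SVP, and the harmonic frequencies are computed there too; zero-point-corrected means that the zero-point energy of the harmonic vibrations is added to the electronic energy.

In electronic energy, the 4-bromophenyl member has a barrier of 15.7 kcal/mol and the cyclopentyl member one of 18.2 kcal/mol: the 4-bromophenyl member has the lower one, by 2.5 kcal/mol.

The 4-bromophenyl member's barrier stands at 13.8 kcal/mol and the cyclopentyl member's at 16.0 kcal/mol in the zero-point-corrected energy; between the two lies a gap of 2.2 kcal/mol, the 4-bromophenyl member being the lower.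

The change from electronic energy to the zero-point-corrected energy moves the 4-bromophenyl member's barrier by -1.9 kcal/mol and the cyclopentyl member's by -2.2 kcal/mol; the gap between the two, counted as the cyclopentyl member's barrier less the 4-bromophenyl member's, changes from +2.5 kcal/mol to +2.2 kcal/mol, by 0.3 kcal/mol.

Across 397 counted pairs of 293 reactions in this class, a barrier's move has a median size of 1.9 kcal/mol, a gap's move one of 0.2 kcal/mol, and eight of ten gaps move by no more than 0.3 kcal/mol; counted over the 225 pairs whose gap is called in electronic energy: the same order in the zero-point-corrected energy in 211, the other order in none, too close to call in 14; this pair is one of those counted.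

Should a further pair of this class come up, carry the gap over from electronic energy to the zero-point-corrected energy unchanged and allow 0.3 kcal/mol, which covers eight cases of ten; the barriers themselves move at least twice as far: 1.9 kcal/mol in the median against 0.2 kcal/mol; the 0.3 kcal/mol comes from the spread of the gaps' moves and holds nothing of the error of the harmonic treatment.

Worked on this pair: a move of 0.3 kcal/mol, within the 0.3 kcal/mol that eight of ten keep; and the order stands: the lower barrier is the 4-bromophenyl member's in electronic energy and in the zero-point-corrected energy.

How often such an estimate holds was counted on some computed cases of the class; for further cases it may hold less often.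

Outside that comparison, on the same geometries, the more reliable ωB97M-V/def2-TZVP gives electronic barriers of 29.4 kcal/mol for the 4-bromophenyl member and 30.9 kcal/mol for the cyclopentyl member.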